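How far apart do two calculations put the barrier of this step, and what do I allow for on a next step of its kind?

Start with the groups, which you can read off the drawing: `O=C(C(F)(F)F)[C:12]1=[CH:7][CH2:11][CH2:4][CH:9]=[CH:1]1.[CH2:5]=[CH2:6]>>O=C(C(F)(F)F)[c:12]1[cH:7][cH:11][cH:4][cH:9][cH:1]1.[CH3:5][CH3:6]`.

The step drawn here, read from left to right, is a transfer of two hydrogens from a dihydroarene to an alkene, drawn as one step.

The dihydroarene is `O=C([C:12]1=[CH:7][CH2:11][CH2:4][CH:9]=[CH:1]1)C(F)(F)F`, a six-membered carbon ring that runs C12, C7, C11, C4, C9, C1 and back to C12. C11 and C4 are neighbouring methylene carbons. Of the two hydrogens on C11, one is named H11; of the two on C4, one is named H4. Neither of these carbons carries a substituent. Their other ring neighbours are C7 and C9, and each of those is a doubly bonded carbon with one hydrogen. The ring's two double bonds are C12-C7 and C9-C1. C12 bears the trifluoroacetyl group, a carbonyl carbon that carries a trifluoromethyl group, and C7 stands between C12 and C11. No bond of that group changes in this step.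

The alkene is ethene, `[CH2:5]=[CH2:6]`, with two unsubstituted methylene carbons, C5 and C6, joined by a double bond.

Two bonds break, H11-C11 and C4-H4, and two bonds form, H11-C5 and H4-C6. C5-C6 drops to a single bond. Around the ring, C11-C4, C11-C7, C4-C9 and C1-C12 gain double-bond character, and C9-C1 and C12-C7 lose some of theirs.

What is new is the benzene ring of `O=C([c:12]1[cH:7][cH:11][cH:4][cH:9][cH:1]1)C(F)(F)F`, in which C11 and C4 bear one hydrogen each and C12 still bears the trifluoroacetyl group, and ethane, `[CH3:5][CH3:6]`, in which C5 and C6 bear three hydrogens each.

Electronic energies in the gas phase, barriers from the separated molecules; both levels on geometries from B3LYP-D3(BJ)/def2-SVP.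

+1.9 kcal/mol: by so much this step's barrier moves from M06-2X/def2-TZVP, 31.3 kcal/mol, to ωB97M-V/def2-TZVP, 33.2 kcal/mol.

The 33 steps of its class computed alike show +1.3 kcal/mol in the median for that change, eight of ten between +0.9 kcal/mol and +1.7 kcal/mol: this step lies over the upper end of that span.

A next step of this class computed alike: its barrier at M06-2X/def2-TZVP plus the class's median, give or take 0.4 kcal/mol, is what to expect at ωB97M-V/def2-TZVP: it held in eight of ten or more of these steps.

For this step the sum did not come within the allowance: 32.6 kcal/mol, 0.6 kcal/mol from its barrier at ωB97M-V/def2-TZVP; with nothing added the two barriers lie 1.9 kcal/mol apart; this step is one of the 33 steps counted.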